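The groups on the reacting atoms can be read from the reaction as drawn: `[CH:2]#[N+:7][NH-:8].C[C:3](C)=[CH:5]C#N>>C[C:3]1(C)[NH:8][N:7]=[CH:2][C@H:5]1C#N`. The step drawn here, read from left to right, is a 1,3-dipolar cycloaddition of a nitrile imine to an alkene. In the nitrile imine `[CH:2]#[N+:7][NH-:8]`, C2 carries one hydrogen and a triple bond to N7, which bears a formal positive charge, while N8 carries one hydrogen and a formal negative charge. The alkene `C[C:3](C)=[CH:5]C#N` has two methyl groups on C3, and one hydrogen and a cyano group on C5. The product `C[C:3]1(C)[NH:8][N:7]=[CH:2][C@H:5]1C#N` is a single molecule with a five-membered ring made up of C2, N7, N8, C3 and C5, and it carries no formal charge. The bonds C2-C5 and N8-C3 are new on the product side. C2-N7 drops to a double bond, and C5-C3 drops to a single bond. The product is drawn with a defined configuration at C5. A reaction energy is the difference between the separate, relaxed molecules of the two sides; electronic energies in the gas phase are used throughout; only the level of the energy changes: the geometries are those of B3LYP-D3(BJ)/def2-SVP. This step's reaction energy reads -56.7 kcal/mol at B3LYP-D3(BJ)/def2-SVP and -50.5 kcal/mol at B3LYP-D3(BJ)/def2-TZVP: the reaction energy shifts by +6.2 kcal/mol. Over 323 counted steps of this class, the shift has a median of +6.8 kcal/mol, eight of ten from +5.8 kcal/mol to +9.1 kcal/mol; this step, one of those counted, lies inside that span. For a further step of this class, its reaction energy at B3LYP-D3(BJ)/def2-SVP plus 6.8 kcal/mol stands for the one at B3LYP-D3(BJ)/def2-TZVP; the margin is 2.3 kcal/mol, as far as that span reaches from the median; the margin is on the shift between the two levels alone, not on how accurate either level is. Applied to this step, the rule turns -56.7 kcal/mol into -49.9 kcal/mol (plus 6.8 kcal/mol); the calculation at B3LYP-D3(BJ)/def2-TZVP has -50.5 kcal/mol; 0.6 kcal/mol apart, inside the margin. This step's reaction energy is better taken from ωB97M-V/def2-TZVP, which on the same geometries gives -63.3 kcal/mol.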